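The bonds to be made in `[CH:4]#[N+:6][O-:2].CN(C)[C:9]#[N:8]>>CN(C)[c:9]1[o:2][n:6][cH:4][n:8]1` are C4-N8 and O2-C9. Nothing is drawn as breaking outright. The product holds a ring of five atoms, and in that ring O2 remains bonded to N6 and C4 remains bonded to N6. The triple bonds C4-N6 and N8-C9 of the two starting molecules become ring bonds of the product.

The step drawn here, read from left to right, is a 1,3-dipolar cycloaddition of a nitrile oxide to a nitrile. Partner A is `[CH:4]#[N+:6][O-:2]`, which bears O2, C4 and N6, and partner B is `CN(C)[C:9]#[N:8]`, which bears N8 and C9. In partner A, O2 bears the formal negative charge and N6 the formal positive charge, and C4 carries a hydrogen. In partner B, C9 carries the dimethylamino group, whose nitrogen takes no part in the new bonds. Two ends of one molecule have to reach two ends of the other: O2 must find C9, and C4 must find N8. Does one new bond precede the other on the path? Where between the two ends of the path does the saddle point lie? Which partner gives up electrons, and what does each pay for being bent into shape?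

The optimised saddle point has a single imaginary frequency of 483i cm-1 and C4-N8 at 1.93 Å and O2-C9 at 2.56 Å at the transition state. For comparison, the finished ring has a C4-N8 distance of 1.36 Å at the product end of the path and an O2-C9 distance of 1.34 Å. For the bond changes, by bond order is meant the Wiberg bond order in the IAO basis, by charge the IAO charge, at B3LYP-D3(BJ)/def2-SVP. How far has each new bond come? C4-N8 has covered 31% of the way to its product bond order at the transition state, and O2-C9 has covered 11% of the way to its product bond order. On average the two forming bonds stand at 21% of their change in bond order, and the saddle point is early. As for the sequence, along the path C4-N8 changes before O2-C9, and the path runs in one stage. Which way does charge move between the molecules? Partner B has given up 0.16 e of charge at the transition state, and partner A has taken up 0.16 e of charge at the transition state.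

Energies come next: the level is ωB97M-V/def2-TZVP//B3LYP-D3(BJ)/def2-SVP in the gas phase and the energies are given in electronic energy, unless something else is named; a barrier is counted from the separated molecules. How high is the barrier? On the geometries optimised at B3LYP-D3(BJ)/def2-SVP, the saddle point's and those of the minima on both sides, the barrier in electronic energy above the separated molecules in the gas phase comes to 10.9 kcal/mol at B3LYP-D3(BJ)/def2-SVP, 8.9 kcal/mol at B3LYP-D3(BJ)/6-31G(d), 13.0 kcal/mol at M06-2X/6-31G(d), 16.2 kcal/mol at ωB97X-D/def2-TZVP and 14.0 kcal/mol at ωB97M-V/def2-TZVP. What does it cost to bend each molecule into its saddle-point shape? In the calculation, the electronic distortion energy of partner A at B3LYP-D3(BJ)/def2-SVP in the gas phase, 23.5 kcal/mol, is larger than that of partner B, 2.0 kcal/mol. And what of the interaction between the bent partners? The 23.5 kcal/mol of electronic energy to distort partner A, the 2.0 kcal/mol of electronic energy to distort partner B and the electronic interaction energy of -14.6 kcal/mol between them add up to the barrier of 10.9 kcal/mol in electronic energy above the separated molecules at B3LYP-D3(BJ)/def2-SVP in the gas phase. Where does the step end? The computed balance of the whole step is a reaction energy in electronic energy between the separate, relaxed molecules of the two sides at ωB97M-V/def2-TZVP//B3LYP-D3(BJ)/def2-SVP in the gas phase that comes to -68.2 kcal/mol.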